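The bonds to make and to break are labelled in the reaction as drawn, `COC[S:5](=O)COC.C[C:9](=[O:1])[O:4][OH:6]>>COC[S:5](=O)(COC)=[O:6].C[C:9]([OH:1])=[O:4]`. As drawn, from left to right, this step is an oxidation of a sulfoxide to a sulfone by a peracid. The barrier is computed for the neutral sulfoxide and the neutral peracid in the gas phase, so it gives no rate, and this step alone does not show how a sulfoxide compares with its sulfide. On the left stand two neutral molecules. In the sulfoxide, S5 carries one oxygen and two methoxymethyl groups, each joined to sulfur through its methylene carbon. The peracid is peracetic acid: C9 bears a methyl group, the doubly bonded O1 and the peroxide oxygen O4, and O4 is joined to O6, which carries H6. The peroxide link O6-O4 has to break and S5-O6 has to form, so O6 passes from the peracid to sulfur. O6 must give up its hydrogen as well: O6-H6 breaks and H6-O1 forms. On the acid side, C9-O1 drops to a single bond and O4-C9 rises to a double bond. In the sulfone, S5 now bears two oxygens beside its two methoxymethyl groups. In acetic acid, C9 now bears O1 as a hydroxyl oxygen and O4 as a carbonyl oxygen. Gas phase, electronic energies, barriers from the separated molecules; the geometries come from B3LYP-D3(BJ)/def2-SVP. The barrier of this step: 3.7 kcal/mol at B3LYP-D3(BJ)/def2-SVP; 6.1 kcal/mol at B3LYP-D3(BJ)/def2-TZVP; the move, +2.4 kcal/mol. The 44 steps of its class computed alike show +1.0 kcal/mol in the median for that change, eight of ten between +0.3 kcal/mol and +1.9 kcal/mol: this step lies over the upper end of that span. Add the class's median to a barrier at B3LYP-D3(BJ)/def2-SVP: in eight of ten or more of these steps the sum lay within 0.9 kcal/mol of the barrier at B3LYP-D3(BJ)/def2-TZVP; on a next step of the class allow for as much. If nothing is added, this step's barrier at B3LYP-D3(BJ)/def2-SVP is 2.4 kcal/mol off the one at B3LYP-D3(BJ)/def2-TZVP; the class's median added gives a sum of 4.7 kcal/mol, 1.4 kcal/mol away: outside the allowance. The 44 steps counted do not include this step.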